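`[Rh+2:3]<-1<-2<-3<-4(<-[c-]5(C)[c]1([c]4([c]3([c]52C)C)C)C)([O:4]C(C)=[O:6])<-[n:1]1ccccc1-c1[nH]nc([cH:5]1)OS(C)(=O)=O`

Begin with the organic partner, a pyridine ring held on rhodium through N1. The carbon beside N1 carries a pyrazole ring, and that pyrazole bears a methanesulfonate ester on an oxygen. Now find C5: it is the pyrazole carbon that holds H5, and it sits between the carbon joined to the pyridine and the carbon joined to the ester. Here is the step.

`[Rh+2:3]<-1<-2<-3<-4(<-[c-]5(C)[c]1([c]4([c]3([c]52C)C)C)C)([O:4]C(C)=[O:6])<-[n:1]1ccccc1-c1[nH]nc([cH:5]1)OS(C)(=O)=O>>[Rh+2:3]<-1<-2<-3<-4<-5(<-[O:4]=C([OH:6])C)([c:5]6c([nH]nc6OS(=O)(C)=O)-c6cccc[n:1]56)<-[c]5([c-]4([c]1([c]3(C)[c]25C)C)C)C`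

The source of both energies and geometries is a neural network potential named OrbMol v2. How do you read this drawing? An arrow marks a ligand atom that lends electrons to the metal, and neighbouring carbons with arrows are held side-on as one unit. What sits on the metal? The ligands on Rh3 at the start include pentamethylcyclopentadienyl and acetate. The acetate hangs on Rh3 through O4, and O6 is its carbonyl oxygen, at the far end of the group. What happens here is a carbon-hydrogen cleavage at rhodium in which a bound carboxylate takes the hydrogen. Which atoms move? As drawn, Rh3-C5 and H5-O6 form, and C5-H5 breaks. In the end form the acetate has become acetic acid, still held on Rh3 through O4 and now carrying the former H5 on O6, and a new ring runs through Rh3, N1 and C5.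

What does the drawing leave open? First, where does C5 stand before anything happens? At the start C5 is within reach of Rh3, a contact that is not drawn. And what about the charge? The whole carries a single positive charge in all, and no counterion was included.

Now walk the path and follow the atoms. How does the metal reach the carbon? At the transition state Rh3-C5 is 2.21 Å; it is 2.43 Å in the first minimum and 2.04 Å in the second minimum. What happens to the hydrogen on its way across? In the first minimum C5-H5 is 1.10 Å, at the saddle point 1.33 Å. And on the receiving oxygen? H5-O6 is 1.29 Å at the transition state and 0.98 Å in the second minimum. How straight is its path? At the saddle point the angle C5-H5-O6 comes to 172°. What does the acetate do on the metal meanwhile? Rh3-O4 passes from 2.07 Å through 2.11 Å at the saddle point to 2.18 Å. What angles does the metal hold around the new bond? At the transition state the angle O4-Rh3-C5 comes to 97°. At the transition state the angle N1-Rh3-C5 is 77°, in the second minimum 77°.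

Turn last to the energies. OrbMol v2 was fitted to ωB97M-V/def2-TZVPD, and a small network taught at this level on similar steps corrected its electronic energies. Zero-point energy is missing from the electronic energies, and a hydrogen moves in this step. Gas-phase electronic energy is meant, counted from the starting form. The step climbs a 5.7 kcal/mol barrier. The barrier belongs to one initial conformer. The barrier counts from the form with one free carboxylate arm, not from the chelate. The end lies 10.0 kcal/mol below the start. The end form then faces a return barrier of 15.7 kcal/mol.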